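`FC(F)(F)[C:3]([CH:2]=[CH2:7])=[CH2:1].O=C1C=C(F)C(=O)[CH:9]=[CH:8]1`

Start with the bonds, everyone. Two new bonds form: C7-C9 and C1-C8. What has to give way? C7-C2, C3-C1 and C9-C8 each drop to a single bond, and C2-C3 rises to a double bond. You are looking at the diene `[CH2:7]=[CH:2][C:3](=[CH2:1])C(F)(F)F` meeting the ring `O=C1[CH:8]=[CH:9]C(=O)C(F)=C1`. C1 and C7 are the two ends of the diene, and C8 and C9 are the ring carbons of the double bond that carries no fluorine. The trifluoromethyl group stays on C3. The product `O=C1C=C(F)C(=O)[C@@H:9]2[CH2:7][CH:2]=[C:3](C(F)(F)F)[CH2:1][C@H:8]12` holds a new six-membered ring: C1, C3, C2, C7, C9, C8.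

At the saddle point, the reacting atoms form a ring of six atoms, endo. Where was that structure found? At B3LYP-D3(BJ)/def2-SVP, along with the minima on both sides, and every other level you meet today is a single point on those geometries. What is open, then? How high is the barrier at each level? What reaction energy does each level give? How far does each single point stand from the geometry's own level?

Unless something else is named, an energy here is an electronic energy at B3LYP-D3(BJ)/def2-SVP in the gas phase, and a barrier is counted from the separated molecules. Our reference is a barrier in electronic energy above the separated molecules at B3LYP-D3(BJ)/def2-SVP in the gas phase that comes to 5.1 kcal/mol. Now keep the geometries and take the first single point: there the calculation finds a barrier in electronic energy above the separated molecules at B3LYP-D3(BJ)/def2-TZVP//B3LYP-D3(BJ)/def2-SVP in the gas phase that comes to 9.8 kcal/mol. What about another functional on that same basis set? You get a barrier in electronic energy above the separated molecules at PBE0-D3(BJ)/def2-TZVP//B3LYP-D3(BJ)/def2-SVP in the gas phase that comes to 6.8 kcal/mol. And the last single point, where functional and basis set both differ? Here you read a barrier in electronic energy above the separated molecules at M06-2X/6-311+G(d,p)//B3LYP-D3(BJ)/def2-SVP in the gas phase that comes to 9.6 kcal/mol.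

Turn now to the product side, in the same order. The reference here is a reaction energy of -46.7 kcal/mol in electronic energy between the separate, relaxed molecules of the two sides at B3LYP-D3(BJ)/def2-SVP in the gas phase. The first single point has a reaction energy of -38.4 kcal/mol in electronic energy between the separate, relaxed molecules of the two sides at B3LYP-D3(BJ)/def2-TZVP//B3LYP-D3(BJ)/def2-SVP in the gas phase. Next stands a reaction energy of -50.4 kcal/mol in electronic energy between the separate, relaxed molecules of the two sides at PBE0-D3(BJ)/def2-TZVP//B3LYP-D3(BJ)/def2-SVP in the gas phase, and the last is a reaction energy of -47.9 kcal/mol in electronic energy between the separate, relaxed molecules of the two sides at M06-2X/6-311+G(d,p)//B3LYP-D3(BJ)/def2-SVP in the gas phase.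

Back to the barrier, then: how far does each single point stand from the reference? Take the first one: in electronic energy in the gas phase, the change from B3LYP-D3(BJ)/def2-SVP to B3LYP-D3(BJ)/def2-TZVP//B3LYP-D3(BJ)/def2-SVP raises the barrier, counted from the separated molecules, by 4.6 kcal/mol. For the second, in electronic energy in the gas phase, the change from B3LYP-D3(BJ)/def2-SVP to PBE0-D3(BJ)/def2-TZVP//B3LYP-D3(BJ)/def2-SVP raises the barrier, counted from the separated molecules, by 1.6 kcal/mol. And for the third, in electronic energy in the gas phase, the change from B3LYP-D3(BJ)/def2-SVP to M06-2X/6-311+G(d,p)//B3LYP-D3(BJ)/def2-SVP raises the barrier, counted from the separated molecules, by 4.4 kcal/mol.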